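Student: In this step, `c1(Cl)ccc(CSc2n[c:2](c(C#N)c(-c3cnccc3)n2)[O-:7])cc1.Fc1ccc([CH2:9][Br:6])cc1>>c1c(F)ccc([CH2:9][O:7][c:2]2c(c(-c3cnccc3)nc(SCc3ccc(Cl)cc3)n2)C#N)c1.[Br-:6]`, what has to change at the reacting atoms, and how large is the barrier?

Tutor: Let us begin with what the drawing shows. On the left, O7 carries the negative charge and is bonded to C2, a carbon of the pyrimidine ring. C2 has a ring nitrogen on one side and, on the other, the ring carbon that bears the cyano group. The same ring also carries a pyridine ring and a sulfur with a chlorobenzyl group. In the fluorobenzyl bromide, C9 is a methylene carbon bonded to Br6 and to a benzene ring, and that ring bears fluorine para to C9. So two bonds are at stake: O7-C9 forms and C9-Br6 breaks, and bromide is left as the anion.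

The drawing shows a displacement of halide from an alkyl halide by an aryloxide.

A forecaster working from the structures alone would begin with the anion. The forecaster reasoned that charge on O7 would spread into the pyrimidine ring and the cyano group. The forecaster concluded that O7 would be a weak nucleophile that must reclaim charge to bond. The forecaster expected this to raise the barrier. The benzylic carbon and the bromide should work the other way, since the ring would stabilise the carbon at the saddle point and bromide would leave readily. The forecaster expected a transition state with a stretched C9-Br6 bond and a long O7-C9 bond, given the weak nucleophile and a benzylic centre.

Now to the calculated structures. Bond orders (Wiberg) and charges come from GFN2-xTB. The saddle point shows lengths of 1.95 Å for O7-C9 and 2.59 Å for C9-Br6 in the transition state. For scale, the calculation finds a C9-Br6 separation of 1.98 Å at the path's start and an O7-C9 distance of 1.45 Å at the product end of the path. The blind guess of 2.00 Å for O7-C9 in the transition state is 0.05 Å longer than the calculated value. On the leaving side, the guess of 2.42 Å for C9-Br6 is 0.17 Å shorter than the calculated value.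

Turning to the bonding in the same structure, the saddle point has a bond order of 0.36 for O7-C9 and a bond order of 0.42 for C9-Br6. The bond from C2 to O7 comes in as well, with a bond order of 1.42 for C2-O7. Which partner gives up charge? The substrate has given up charge at the transition state, and the fluorobenzyl bromide has taken up charge at the transition state.

That leaves the height of the step. The zero is the partners' complex, in gas-phase free energy (low modes treated after Grimme, 298 K, 1 atm), where nothing else is named. The neural network potential OrbMol v2 gave energies and coordinates. This step has a 21.5 kcal/mol barrier. The blind guess of 15.0 kcal/mol for the barrier lies 6.5 kcal/mol under the calculated value. The barrier comes from a single initial conformer. The potential was built to copy ωB97M-V/def2-TZVPD.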